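`O=[C:2]1[O:1][C@H:9]2[CH:5]=[CH:6][C@:3]1(C(F)(F)F)[C:11](c1ccco1)=[CH:8]2>>O=[C:2]=[O:1].FC(F)(F)[c:3]1[cH:6][cH:5][cH:9][cH:8][c:11]1-c1ccco1`

`O=[C:2]1[O:1][C@@H:9]2[CH:5]=[CH:6][C@@:3]1(C(F)(F)F)[C:11](C(F)(F)F)=[CH:8]2>>O=[C:2]=[O:1].FC(F)(F)[c:3]1[cH:6][cH:5][cH:9][cH:8][c:11]1C(F)(F)F`

The two reactions drawn here belong to one class: read from left to right, each is a retro-Diels-Alder loss of carbon dioxide from the bicyclic adduct of a 2-pyrone and an alkyne.

One change separates the two structures: C11 carries a 2-furyl group in the 2-furyl member and a trifluoromethyl group in the trifluoromethyl member. The rest of the skeleton is shared. Each reactant is a bicycle with bridgeheads C3 and C9, tied by three two-atom bridges: the lactone link of carbonyl carbon C2 and ring oxygen O1, the C6-C5 double bond, and the C11-C8 double bond. C9 carries a hydrogen. C3 carries a trifluoromethyl group in both members; keep that one apart from the group on C11.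

Two bonds break: C3-C2 and C9-O1. No bond forms between atoms that were unconnected. O1-C2 rises to a double bond, and C2 leaves with both its oxygens as carbon dioxide. The six carbons C3, C6, C5, C9, C8 and C11 stay in one ring, a benzene ring in the product, and C3-C6, C3-C11, C5-C9 and C9-C8 gain double-bond character.

Position of the change: C11 belongs to neither breaking bond. It is bonded directly to C3, one end of C3-C2, and stands two bonds from C9 through C8.

Products: carbon dioxide in both, plus a benzene ring. In the 2-furyl member that ring has a trifluoromethyl group on C3 and the 2-furyl group on neighbouring C11; in the trifluoromethyl member, neighbouring C3 and C11 each bear a trifluoromethyl group.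

One set of geometries, from B3LYP-D3(BJ)/def2-SVP, serves both kinds of energy, and the harmonic frequencies come from there too; the numbers compared are barriers at B3LYP-D3(BJ)/def2-SVP in the gas phase; both members' barriers are counted from the reactant at its lowest located minimum; gaps of 1.0 kcal/mol or less are left uncalled; a zero-point-corrected energy holds the electronic energy and the zero-point energy of the harmonic vibrations.

The 2-furyl member comes to a barrier of 13.5 kcal/mol in electronic energy, the trifluoromethyl member to one of 15.0 kcal/mol: the two lie 1.5 kcal/mol apart, and the 2-furyl member has the lower barrier.

In the zero-point-corrected energy one finds a barrier of 11.9 kcal/mol for the 2-furyl member and of 13.2 kcal/mol for the trifluoromethyl member: the 2-furyl member has the lower barrier, by 1.3 kcal/mol.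

The barriers move by -1.6 kcal/mol for the 2-furyl member and by -1.8 kcal/mol for the trifluoromethyl member between electronic energy and the zero-point-corrected energy; taken as the trifluoromethyl member's barrier less the 2-furyl member's, the gap is +1.5 kcal/mol in electronic energy and +1.3 kcal/mol in the zero-point-corrected energy, a move of 0.2 kcal/mol.

Over 329 counted pairs, made of 247 reactions of this class, a barrier's move has a median size of 1.7 kcal/mol, a gap's move one of 0.1 kcal/mol, and eight of ten gaps move by no more than 0.2 kcal/mol; of the 129 pairs with a called gap in electronic energy the order is the same in the zero-point-corrected energy for 123, the other way round for none and too close to call for 6; this pair is among those counted.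

Should a further pair of this class come up, the gap in electronic energy carries over to the zero-point-corrected energy as it is, within 0.2 kcal/mol in eight cases of ten; a barrier by itself moves by 1.7 kcal/mol in the median, at least twice as far as a gap (0.1 kcal/mol); none of these numbers says how accurate the harmonic treatment is.

Here the gap moves by 0.2 kcal/mol, which is within the allowance of 0.2 kcal/mol; the pair's order holds: the 2-furyl member has the lower barrier in electronic energy and in the zero-point-corrected energy.

How often such an estimate holds was counted on some computed cases of the class; for further cases it may hold less often.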